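`C[C:7]1(C)[C:3](=O)[CH:9]=[C:6]1OC(F)(F)F`

A: Start with the reactant as drawn. C7 carries two methyl groups and stands between C3, the carbonyl carbon, and C6, which carries the trifluoromethoxy group. C9 bears one hydrogen and is double-bonded to C6. These four carbons make up a four-membered ring.

B: And the step itself?

A: As drawn, it runs `C[C:7]1(C)[C:3](=O)[CH:9]=[C:6]1OC(F)(F)F>>C[C:7](C)=[C:6](OC(F)(F)F)[CH:9]=[C:3]=O`.

As drawn, from left to right, this step is an electrocyclic ring opening of a cyclobutenone to a vinylketene.

B: Which bonds change?

A: C3-C7 breaks, and the ring opens there. C3-C9 rises to a double bond, so C3 ends doubly bonded to both C9 and its oxygen. C6-C7 rises to a double bond, and C9-C6 drops to a single bond. C7 keeps both methyl groups, and C6 keeps the trifluoromethoxy group.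

B: Where do the structures on this path come from?

A: The saddle point and the minima on both sides were optimised at B3LYP-D3(BJ)/def2-SVP in the gas phase. Every other level here is a single point on those optimised structures. The level is B3LYP-D3(BJ)/def2-SVP in the gas phase and the energies are given in electronic energy, unless something else is named; a barrier is counted from the reactant at its lowest located minimum.

B: That leaves three questions. How high is the barrier, what does each other level do to it, and where do the two sides of the step stand in energy? Take the levels one at a time, beginning with the change of basis set.

A: Going from B3LYP-D3(BJ)/def2-SVP to B3LYP-D3(BJ)/6-31G(d)//B3LYP-D3(BJ)/def2-SVP, in electronic energy in the gas phase, moves the barrier, counted from the reactant at its lowest located minimum, by 0.2 kcal/mol, which counts as about the same.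

B: And with M06-2X/def2-TZVP?

A: Going from B3LYP-D3(BJ)/def2-SVP to M06-2X/def2-TZVP//B3LYP-D3(BJ)/def2-SVP, in electronic energy in the gas phase, raises the barrier, counted from the reactant at its lowest located minimum, by 3.1 kcal/mol.

B: Now the barriers themselves, for the opening of this ring.

A: In the calculation, the barrier in electronic energy above the reactant at its lowest located minimum in the gas phase, always with the saddle point and the minima on both sides as optimised at B3LYP-D3(BJ)/def2-SVP, comes to 24.7 kcal/mol at B3LYP-D3(BJ)/def2-SVP, 24.5 kcal/mol at B3LYP-D3(BJ)/6-31G(d) and 27.8 kcal/mol at M06-2X/def2-TZVP.

B: What separates the two sides at these levels?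

A: The step has a reaction energy in electronic energy between the separate, relaxed molecules of the two sides at B3LYP-D3(BJ)/def2-SVP in the gas phase that comes to -1.2 kcal/mol. Next comes a reaction energy in electronic energy between the separate, relaxed molecules of the two sides at B3LYP-D3(BJ)/6-31G(d)//B3LYP-D3(BJ)/def2-SVP in the gas phase that comes to -0.5 kcal/mol. Last comes a reaction energy in electronic energy between the separate, relaxed molecules of the two sides at M06-2X/def2-TZVP//B3LYP-D3(BJ)/def2-SVP in the gas phase that comes to -0.7 kcal/mol.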